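What can be read off the drawings, with nothing computed yet? The azide `N#CC[N:5]=[N+:7]=[N-:6]` carries a cyanomethyl group on N5, N7 is its central nitrogen, and N6 is the terminal nitrogen with no substituent. The alkyne `COc1cccc(C[C:4]#[CH:2])c1` has a hydrogen on C2, and C4 bears the methylene that links it to the methoxyphenyl ring. So each molecule has one end with a substituent and one end without, and two orientations can be drawn.

One orientation is drawn as `N#CC[N:5]=[N+:7]=[N-:6].COc1cccc(C[C:4]#[CH:2])c1>>COc1cccc(C[c:4]2[n:6][n:7][n:5](CC#N)[cH:2]2)c1`. There N5-C2 forms and N6-C4 forms, and the ring closes to `COc1cccc(C[c:4]2[cH:2][n:5](CC#N)[n:7][n:6]2)c1`. This is the substituted carbon at terminal nitrogen path. In the rival, the substituted carbon at substituted nitrogen path, N5-C4 and N6-C2 are the new bonds, and the ring closes to `COc1cccc(Cc2cnnn2CC#N)c1`, with the two substituents on neighbouring ring atoms. Either way the drawn product has a five-membered ring of three nitrogens and two carbons.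

Which orientation could be picked from the drawings alone? The forecaster reasoned that the cyanomethyl group would pull electron density out of the azide and lower its empty orbital. The filled orbital of the alkyne and that empty orbital should then be the pair that matters most. The forecaster mistakenly took the empty orbital to be heaviest on N5 (in an azide it is heavier on the terminal nitrogen, N6), and reasoned that the filled orbital should be heaviest on C2. On that mistaken premise about the azide, matching the two lobes would put N5 onto C2. The forecaster argued that this orientation would also keep the benzyl arm and the cyanomethyl arm apart. The forecaster judged that both effects would be weak. The forecaster expected that the substituted carbon at terminal nitrogen path would have the lower barrier, and it guessed a figure for the gap.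

Unless the sentence names something else, read every energy as electronic energy at ωB97M-V/def2-TZVP on geometries from B3LYP-D3(BJ)/def2-SVP in the gas phase and every barrier as measured from the separated molecules. As to the two barriers, the blind forecast that the substituted carbon at terminal nitrogen path would have the lower barrier does not hold: the barrier in electronic energy above the separated molecules at ωB97M-V/def2-TZVP//B3LYP-D3(BJ)/def2-SVP in the gas phase on the substituted carbon at substituted nitrogen path, 15.5 kcal/mol, is lower than that on the substituted carbon at terminal nitrogen path, 19.1 kcal/mol. The blind forecast of 1.5 kcal/mol for the gap by which the substituted carbon at terminal nitrogen path would lie below the other, both barriers taken in electronic energy above the separated molecules at ωB97M-V/def2-TZVP//B3LYP-D3(BJ)/def2-SVP in the gas phase, came out 5.1 kcal/mol too large.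

What, then, can be said of the fork as a whole? At this fork, the substituted carbon at substituted nitrogen path is favoured over the substituted carbon at terminal nitrogen path, of the paths computed. In the calculation, the barrier in electronic energy above the separated molecules at ωB97M-V/def2-TZVP//B3LYP-D3(BJ)/def2-SVP in the gas phase of the substituted carbon at substituted nitrogen path lies 3.6 kcal/mol below that of the substituted carbon at terminal nitrogen path.

Two barriers say nothing yet about the bonds themselves, and the next question needs a yardstick: by bond order is meant the Wiberg bond order in the IAO basis, at B3LYP-D3(BJ)/def2-SVP. Where on each path does the saddle point sit? The transition state is early in both paths.

How far has each forming bond come on the path that joins N5 to C2? N5-C2 has made 21% of its change in bond order at the transition state of the substituted carbon at terminal nitrogen path, and N6-C4 has made 22% of its change in bond order. Do those two bonds keep pace? At the transition state of the substituted carbon at terminal nitrogen path, N6-C4 and N5-C2 are about equally far along, and the same saddle point has a synchronicity of 0.99 at the transition state of the substituted carbon at terminal nitrogen path.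

And on the path that joins N5 to C4? At this transition state the reacting atoms form a ring of five atoms. N5-C4 has made 19% of its change in bond order at the transition state of the substituted carbon at substituted nitrogen path, and N6-C2 has made 25% of its change in bond order. This saddle point has a synchronicity of 0.86 at the transition state of the substituted carbon at substituted nitrogen path.

Can the two saddle points be told apart by overall progress? The mean share of their change in bond order that the two forming bonds have made at the transition state of the substituted carbon at terminal nitrogen path, 21%, and that at the transition state of the substituted carbon at substituted nitrogen path, 22%, are about the same. And by the balance between the two forming bonds? The synchronicity at the transition state of the substituted carbon at terminal nitrogen path, 0.99, is larger than that at the transition state of the substituted carbon at substituted nitrogen path, 0.86.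

A sceptic still has to ask whether the order of the barriers depends on the method used for the energies. The barrier in electronic energy above the separated molecules at B3LYP-D3(BJ)/def2-SVP in the gas phase on the substituted carbon at substituted nitrogen path, 8.9 kcal/mol, is lower than that on the substituted carbon at terminal nitrogen path, 13.6 kcal/mol.

And the reaction energies of the two products? The reaction energy in electronic energy between the separate, relaxed molecules of the two sides at ωB97M-V/def2-TZVP//B3LYP-D3(BJ)/def2-SVP in the gas phase on the substituted carbon at terminal nitrogen path, -74.6 kcal/mol, is higher than that on the substituted carbon at substituted nitrogen path, -78.1 kcal/mol.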